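Let me set out what the forecaster could see, and what not. It could see the drawn structures, the two bonds that change, and the question asked. It saw nothing of the calculation's results. I start from the same place.

The reactant is `[H]/[C-:1]=[N+:8](/O)[C:7](C)(C)N`. C1 carries a formal negative charge and a hydrogen. N8 sits next to it with a formal positive charge, a hydroxyl group and the carbon C7. C7 bears two methyl groups and an amino group. The product is `C[C:7](C)(N)/[CH:1]=[N:8]\O`. There the formal charges are gone. C7 has changed its neighbour: C7-N8 breaks and C7-C1 forms. A carbon moves from one atom to the adjacent one.

Now the forecast. The forecaster reasoned that cancelling the two formal charges should release much energy. From that release it expected an early transition state. The breaking bond should then be stretched only somewhat, and the forming bond should still be long. The forecaster pictured C7 bridging the two atoms and carrying partial positive character on the way. It thought that the two methyl groups and the amino lone pair would steady that character, and that this would bring the barrier down. It also thought that a shift of this kind should be electronically awkward, so that some cost would remain. Weighing these, the forecaster guessed its barrier and its two distances.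

I go to the geometry. I take the breaking bond as my starting point. The optimised reactant has C7-N8 measuring 1.54 Å at the reactant end of the path. At the saddle point I find C7-N8 measuring 2.51 Å at the transition state. For this distance, the forecast of 1.85 Å for C7-N8 was 0.66 Å too short.

Next the new bond. The same structure shows C7-C1 measuring 2.67 Å. The forecast of 2.15 Å for C7-C1 was 0.52 Å too short. For reference, the bond ends as C7-C1 measuring 1.53 Å at the product end of the path.

Lengths are one view. I want a second one, and a convention comes with it: by bond order is meant the Wiberg bond order in the IAO basis, by charge the IAO charge, at B3LYP-D3(BJ)/def2-SVP. The saddle point carries a C7-N8 bond order of 0.14 at the transition state and a C7-C1 bond order of 0.18. Turned into progress, C7-N8 stands at 86% of its change in bond order, while C7-C1 stands at 14% of its change in bond order. As for the mean, on average the two forming and breaking bonds stand at 50% of their change in bond order. On where the saddle point lies, the blind forecast that the transition state would be early does not hold: the transition state is central.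

What do the charges do along the way? On the migrating carbon I read 0.23 e on C7 at the reactant end of the path and then 0.28 e on C7 at the transition state. The nitrogen goes from 0.12 e on N8 at the reactant end of the path to -0.18 e on N8 at the transition state.

Now the energies. A word on counting: barriers are counted from the minimum at the reactant end of the path; unless something else is named they are given in electronic energy, in the gas phase, at ωB97M-V/def2-TZVP//B3LYP-D3(BJ)/def2-SVP. Across the whole step there is a -34.0 kcal/mol reaction energy in electronic energy between the minima at the two ends of the path at ωB97M-V/def2-TZVP//B3LYP-D3(BJ)/def2-SVP in the gas phase. The climb itself is a barrier in electronic energy above the minimum at the reactant end of the path at ωB97M-V/def2-TZVP//B3LYP-D3(BJ)/def2-SVP in the gas phase that comes to 45.4 kcal/mol. Regarding that height, the blind forecast of 23.0 kcal/mol for the barrier in electronic energy above the minimum at the reactant end of the path at ωB97M-V/def2-TZVP//B3LYP-D3(BJ)/def2-SVP in the gas phase was 22.4 kcal/mol too low.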